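All the forecaster could see were the structures, the bonds that change, the level and the medium, and it could see no number from the calculation. The step as drawn is `C[N+:1](C)([CH2-:2])[CH2:9][CH3:4]>>C[N:1](C)[CH3:2].[CH2:9]=[CH2:4]`. The step drawn here, read from left to right, is an alpha',beta elimination of a free ammonium ylide over five centres, the ylide carbon taking the beta hydrogen, giving an alkene and a tertiary amine.

Reading the drawing, C2 carries the formal negative charge and sits directly on N1, which carries the formal positive charge. N1 also bears two methyl groups and an ethyl group, with C9 on the nitrogen and C4 at the far end holding H4. H4 has to leave C4 and end on C2, which becomes a methyl group. C9-N1 breaks, and C4-C9 rises to a double bond.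

The forecaster reasoned that the carbanion next to the ammonium nitrogen was a very strong base. The forecaster pictured that carbanion reaching across to pull H4 off C4 as C9-N1 loosened. It reasoned that electron density flowing from C4 into the new double bond would push out the nitrogen. It also reasoned that the ylide was a high-energy species and that the neutral products were far more stable. A step that strongly downhill should have a transition state resembling the reactant, and the forecaster expected an early one. The forecaster thought that proton transfer to such a base was intrinsically easy, and it thought that the cost lay mainly in partly cleaving C9-N1 and in bending the hydrogen transfer. The forecaster expected C9-N1 to be stretched only moderately, with the two atoms still clearly associated. H4 was expected to stand between C4 and C2, somewhat nearer C4, with the forming bond still long. The forecaster inferred a barrier above the ylide from these costs.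

A chemist reading the result wants the distances, then the bonding, then the height of the climb. Take the carbon-nitrogen bond that must break. The calculation gives C9-N1 at 1.53 Å at the reactant end of the path and C9-N1 at 1.98 Å at the transition state. The forecast of 1.85 Å for C9-N1 came out 0.13 Å too short, which counts as a hit.

Now the hydrogen in transit. For its old bond, the computed structures have H4-C4 at 1.10 Å at the reactant end of the path and H4-C4 at 1.13 Å at the transition state. For its new bond, the two ends of the story are H4-C2 at 1.10 Å at the product end of the path and H4-C2 at 2.18 Å at the transition state. The forecast of 1.45 Å for H4-C2 came out 0.73 Å too short. The optimised saddle point also carries an angle H4-C4-C9-N1 of 20° at the transition state.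

A second measure comes from the electrons. By bond order is meant the Wiberg bond order in the IAO basis, by charge the IAO charge, at B3LYP-D3(BJ)/def2-SVP. Two carbons are worth a look for charge. The ylide end has a charge of -0.69 e on C2 at the reactant end of the path and a charge of -0.49 e on C2 at the transition state. The ethyl carbon on the nitrogen has a charge of -0.14 e on C9 at the reactant end of the path and a charge of -0.29 e on C9 at the transition state.

The bonding at the saddle point comes next, with C9-N1 with a bond order of 0.49, beside H4-C4 with a bond order of 0.87 and H4-C2 with a bond order of 0.09. The same structure has C4-C9 with a bond order of 1.12. Measured against the two ends of the path, C9-N1 has made 47% of its change in bond order. On the hydrogen's two bonds, H4-C4 has made 8% of its change in bond order, and H4-C2 has made 8% of its change in bond order. At the transition state, H4-C4 is less advanced than C9-N1, and H4-C4 and H4-C2 are about equally far along at the transition state. The three forming and breaking bonds have made 21% of their change in bond order on average at the transition state. The blind forecast that the transition state would be early holds: the transition state is early.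

That leaves the energy of the step. Barriers are counted from the minimum at the reactant end of the path; unless something else is named they are given in electronic energy, in the gas phase, at ωB97M-V/def2-TZVP//B3LYP-D3(BJ)/def2-SVP. For the step as a whole, the calculation arrives at a -37.3 kcal/mol reaction energy in electronic energy between the minima at the two ends of the path at ωB97M-V/def2-TZVP//B3LYP-D3(BJ)/def2-SVP in the gas phase. On the climb itself, the barrier in electronic energy above the minimum at the reactant end of the path in the gas phase, always with the saddle point and the minima on both sides as optimised at B3LYP-D3(BJ)/def2-SVP, comes to 6.7 kcal/mol at B3LYP-D3(BJ)/def2-SVP, 7.0 kcal/mol at B3LYP/6-31G(d), 8.7 kcal/mol at PBE0-D3(BJ)/def2-SVP, 12.9 kcal/mol at ωB97X-D/def2-SVP and 16.6 kcal/mol at ωB97M-V/def2-TZVP. The blind forecast of 21.0 kcal/mol for the barrier in electronic energy above the minimum at the reactant end of the path at ωB97M-V/def2-TZVP//B3LYP-D3(BJ)/def2-SVP in the gas phase came out 4.4 kcal/mol too high.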